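How far is the barrier of a step like this one corrected, and what margin do I keep for a further step of its class?

Let us start from the ring of six reacting atoms at the saddle point, which belongs to this reaction: `C/[N:7]=[CH:6]/C.C[CH2:8][CH3:2]>>C[CH:8]=[CH2:2].C[NH:7][CH2:6]C`. What changes in this step is this: a carbon-hydrogen bond forms, a hydrogen-nitrogen bond forms, two carbon-hydrogen bonds break, a carbon-carbon single bond becomes a double bond and a carbon-nitrogen double bond becomes a single bond; the class of this step holds steps that start from two molecules, taken from a public data set and computed anew, that share one pattern of such changes with it. Of a structure only the changing bonds, and which of them have an atom in common, decide on membership; 9 non-hydrogen atoms is the largest member's size.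

Now the step, molecule by molecule. One molecule is the imine `C/[CH:6]=[N:7]/C`: C6 carries a methyl group and one hydrogen, N7 carries a methyl group, and a double bond joins the two atoms. The other is propane, `C[CH2:8][CH3:2]`: C8 is its central carbon, bonded to a methyl group and to C2, and H8 is one of the two hydrogens on C8; C2 is a terminal carbon, and H2 is one of its three hydrogens. Read round the ring at the saddle point, the atoms run C6, N7, H2, C2, C8, H8 and back to C6. C8-H8 breaks and H8-C6 forms: H8 passes from the central carbon of propane to the imine carbon. C2-H2 breaks and H2-N7 forms: H2 passes from the terminal carbon to the imine nitrogen. C8-C2 rises to a double bond, and C6-N7 drops to a single bond. The products are propene, `[CH2:2]=[CH:8]C`, with its new double bond between C8 and C2, and the amine `C[CH2:6][NH:7]C`, in which N7 now bears the former H2 and C6 now bears the former H8.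

The two barriers told here count from the separated molecules; in this class two molecules meet at the saddle point; all at B3LYP-D3(BJ)/def2-SVP, geometries and harmonic frequencies too, as ideal gases at 298.15 K and 1 atm each. A free energy of activation holds more than the electronic barrier: the changes in zero-point energy and thermal enthalpy, and the entropy change times minus the temperature. This step's barrier goes from 45.0 kcal/mol in electronic energy to 53.6 kcal/mol in free energy: by +8.6 kcal/mol. Two molecules become one unit at the saddle point, so free motion turns into vibration: the entropy term alone comes to +12.3 kcal/mol. In the 43 steps counted for this class the median correction is +8.6 kcal/mol, four in five from +7.4 kcal/mol to +9.4 kcal/mol; this step's correction lies inside that range. For a further step of the class: its electronic barrier plus 8.6 kcal/mol, margin 1.2 kcal/mol: enough in at least four of five counted steps. Here: 53.6 kcal/mol by the sum, 53.6 kcal/mol by the calculation: 0.0 kcal/mol apart, inside the margin. With the geometries unchanged, a better level, ωB97M-V/def2-TZVP, gives this step an electronic barrier of 53.6 kcal/mol.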